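Two molecules are on the page: `C/[N:7]=[N+:2](\C)[N-:6]c1cc(F)cc(F)c1` and `[CH:5]#[C:9]Cl`. I read the first one along its chain of three nitrogens. N7 carries a methyl group and is joined by a double bond to N2. N2 carries the second methyl group and the formal positive charge. N6 carries the formal negative charge and the difluorophenyl ring. Now the alkyne. C9 carries the chlorine. C5 carries the hydrogen. The two carbons share the triple bond.

The two ends of the chain differ, and the two ends of the triple bond differ. Each end of the chain can meet either carbon. That gives me a fork. On path 2, N7 bonds to C9 and N6 bonds to C5: `C/[N:7]=[N+:2](\C)[N-:6]c1cc(F)cc(F)c1.Cl[C:9]#[CH:5]>>C[N:7]1[N:2](C)[N:6](c2cc(F)cc(F)c2)[CH:5]=[C:9]1Cl`. On path 1, N7 bonds to C5 and N6 bonds to C9: `C/[N:7]=[N+:2](\C)[N-:6]c1cc(F)cc(F)c1.Cl[C:9]#[CH:5]>>C[N:7]1[N:2](C)[N:6](c2cc(F)cc(F)c2)[C:9](Cl)=[CH:5]1`. Two bonds form on each path, and the reacting atoms make a ring of five atoms at the transition state. Path 2 ends at `C[N:7]1[C:9](Cl)=[CH:5][N:6](c2cc(F)cc(F)c2)[N:2]1C`, with the chlorine-bearing carbon on N7. Path 1 ends at `C[N:7]1[CH:5]=[C:9](Cl)[N:6](c2cc(F)cc(F)c2)[N:2]1C`, with the chlorine-bearing carbon on N6. In both products the two alkyne carbons stand joined by a double bond, and the three nitrogens stand joined by single bonds.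

Before any number, I set down what the forecaster drew from these structures. The forecaster reasoned that N6 should be the nucleophilic end of the dipole, and that N7 should be the imine-like end. The forecaster expected the chlorine to draw electrophilic character toward C5. The forecaster reasoned that the matched pairing would be N6 with C5 and N7 with C9. The forecaster pictured the aryl group and the chlorine on adjacent ring atoms on path 1. It thought that the two would get in each other's way at the transition state. On path 2 the aryl group would stand beside the hydrogen on C5. The forecaster expected that path 2 would have the lower barrier.

What follows is electronic energy at ωB97M-V/def2-TZVP on geometries from B3LYP-D3(BJ)/def2-SVP in the gas phase wherever nothing else is named, with each barrier counted from the separated molecules. Now the two barriers: the blind forecast that path 2 would have the lower barrier does not hold: the barrier in electronic energy above the separated molecules at ωB97M-V/def2-TZVP//B3LYP-D3(BJ)/def2-SVP in the gas phase on path 2, 15.3 kcal/mol, and that on path 1, 15.7 kcal/mol, are about the same. I put the gap down plainly: the barrier in electronic energy above the separated molecules at ωB97M-V/def2-TZVP//B3LYP-D3(BJ)/def2-SVP in the gas phase of path 1 and that of path 2 lie 0.4 kcal/mol apart, which counts as about the same. Path 2 and path 1 lie too close to name a winner.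

Next I go inside the transition states. The bond orders are of Wiberg's kind, in the IAO basis and the charges are IAO charges, at B3LYP-D3(BJ)/def2-SVP. I begin with their position on the path: the transition state is early in both paths. I take path 2 and its two new bonds: N7-C9 has made 32% of its change in bond order at the transition state of path 2, and N6-C5 has made 28% of its change in bond order. N7-C9 and N6-C5 are about equally far along at the transition state of path 2. Now path 1 and its two new bonds: N7-C5 has made 34% of its change in bond order at the transition state of path 1, and N6-C9 has made 24% of its change in bond order.

Charges come next, and I start at the ends of the chain. For these two nitrogens, the two paths are about the same in the charge on N7 and the charge on N6, all at the transition state. I move to the alkyne carbons and keep them in one order, C5 and then C9. Path 2 shows -0.23 e on C5 at the transition state of path 2 and -0.10 e on C9. Path 1 shows -0.21 e on C5 at the transition state of path 1 and -0.14 e on C9.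

I still have the two products to place. The reaction energy in electronic energy between the separate, relaxed molecules of the two sides at ωB97M-V/def2-TZVP//B3LYP-D3(BJ)/def2-SVP in the gas phase on path 1, -60.8 kcal/mol, is higher than that on path 2, -63.0 kcal/mol. One last look goes to the barriers, now at the level that gave the geometries. The barrier in electronic energy above the separated molecules at B3LYP-D3(BJ)/def2-SVP in the gas phase on path 2, 11.5 kcal/mol, and that on path 1, 11.6 kcal/mol, are about the same.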